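`Fc1ccc(-c2cc[n:8]cc2)cc1.[CH2:9]1[O:2][O:1]1`

Look for three bonds in this reaction, N8-O2, O2-O1 and O2-C9, and ask of each whether it is made or broken: `Fc1ccc(-c2cc[n:8]cc2)cc1.[CH2:9]1[O:2][O:1]1>>Fc1ccc(-c2cc[n+:8]([O-:2])cc2)cc1.[CH2:9]=[O:1]`. The step drawn here, read from left to right, is an oxidation of a pyridine at nitrogen to its N-oxide by a dioxirane.

What do you see on the left? One molecule has two six-membered rings joined by a single carbon-carbon bond: a pyridine ring and a benzene ring. The link stands on the pyridine carbon opposite the ring nitrogen, and a fluorine stands on the benzene carbon opposite the link. The other molecule is the parent dioxirane, a three-membered ring of one carbon and two oxygens.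

Now take the reacting atoms. N8 stands in the pyridine ring between two carbons that each carry a hydrogen, and as drawn it has no substituent and no formal charge. C9 carries two hydrogens and is bonded to O1 and O2, which are also bonded to each other.

What is new on the right? N8-O2 forms, and it is the one new bond. O2-O1 breaks and O2-C9 breaks. O2 passes from the three-membered ring to N8, where it stands as a terminal oxygen with a formal negative charge, and N8 carries a formal positive charge. And what remains of the dioxirane? O1-C9 rises to a double bond, and C9 with its two hydrogens and O1 make up formaldehyde, the partner of the N-oxide on the product side.

Both levels are run on one set of geometries, from B3LYP-D3(BJ)/def2-SVP; by reaction energy is meant the difference between the separate, relaxed molecules of the two sides; all energies are electronic energies in the gas phase. This step's reaction energy is -33.9 kcal/mol at B3LYP/def2-SVP and -34.7 kcal/mol at B3LYP-D3(BJ)/def2-SVP: the reaction energy shifts by -0.8 kcal/mol. Within the class, over 36 counted steps, the same change of level shifts the reaction energy by -0.7 kcal/mol in the median, by -1.3 kcal/mol to -0.3 kcal/mol in eight of ten; this step is among those counted and lies inside that span. On a further step of the class, the estimate of the reaction energy at B3LYP-D3(BJ)/def2-SVP is the value at B3LYP/def2-SVP less 0.7 kcal/mol, usually to within 0.6 kcal/mol, as far as that span reaches from the median; such a margin covers the move from one level to the other and says nothing of the error left at the second; 0.6 kcal/mol of margin on a median of 0.7 kcal/mol is more than half: what carries to a further step is the direction of the shift more than its size. Applied to this step, the rule turns -33.9 kcal/mol into -34.6 kcal/mol (less 0.7 kcal/mol), where B3LYP-D3(BJ)/def2-SVP gives -34.7 kcal/mol, 0.1 kcal/mol away, inside the margin; taken over unchanged, the value at B3LYP/def2-SVP would lie 0.8 kcal/mol from the one at B3LYP-D3(BJ)/def2-SVP.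

How often such an estimate holds was counted on some computed cases of the class; for further cases it may hold less often.

On the same geometries the more reliable ωB97M-V/def2-TZVP gives this step a reaction energy of -27.0 kcal/mol.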